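`CCC/[CH:7]=[CH:8]/[CH2:9][N:2]=[N+:6]=[N-:3]`

Study note on one azide shift. On C7 sits a propyl chain and one hydrogen; C8 carries one hydrogen; C9 is a methylene carbon with the azide attached through N2. The step as drawn: `CCC/[CH:7]=[CH:8]/[CH2:9][N:2]=[N+:6]=[N-:3]>>CCC[C@@H:7]([CH:8]=[CH2:9])[N:3]=[N+:6]=[N-:2]`. The step drawn here, read from left to right, is a [3,3]-sigmatropic shift of an allylic azide (Winstein rearrangement).

In the reactant C7 and C8 share the double bond, and the propyl chain and C9 stand trans across it. The azide is a chain of three nitrogens: N2 is the one on carbon, N6 the central one with the formal plus charge, N3 the outer one with the formal minus charge. Neither molecule holds a ring, and each is neutral overall. The reacting atoms run along one chain, N3, N6, N2, C9, C8, C7, so its two ends, N3 and C7, are the atoms that must join.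

N3-C7 forms, a new carbon-nitrogen bond at the propyl-bearing carbon. N2-C9 breaks, and that takes the azide off the methylene carbon. C9-C8 rises to a double bond and C8-C7 drops to a single bond. Around N6 the azide is drawn with two double bonds on both sides of the arrow. No hydrogen changes its carbon. New in the product: C7 bears N3, the propyl chain, C8 and one hydrogen, four different groups, and the drawing gives it one definite configuration; C9 is now the terminal methylene of a vinyl group on C7; N2 is the outer nitrogen and carries the formal minus charge, N3 the nitrogen on carbon.

Electronic energies in the gas phase, barriers from the reactant at its lowest located minimum; both levels on geometries from B3LYP-D3(BJ)/def2-SVP. -2.3 kcal/mol: by so much this step's barrier moves from B3LYP/def2-SVP, 26.2 kcal/mol, to B3LYP-D3(BJ)/def2-SVP, 23.9 kcal/mol. The 46 steps of its class computed alike show -2.7 kcal/mol in the median for that change, eight of ten between -2.9 kcal/mol and -2.3 kcal/mol: this step lies at the upper edge of that span. The barrier at B3LYP/def2-SVP with the class's median added came within 0.4 kcal/mol of the barrier at B3LYP-D3(BJ)/def2-SVP in eight of ten or more of these steps: allow for as much on a next step of the class. For this step too the sum came within the allowance: 23.5 kcal/mol, 0.4 kcal/mol from its barrier at B3LYP-D3(BJ)/def2-SVP; taken as it is, the barrier at B3LYP/def2-SVP misses that at B3LYP-D3(BJ)/def2-SVP by 2.3 kcal/mol; this step is one of the 46 steps counted.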